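Which bonds does this step change, and where does the step stand among those of its class? In `C[C:9]1(C)[C:6](=O)[O:8][C@@H:2]1C1OCCO1>>C[C:9](C)=[CH:2]C1OCCO1.O=[C:6]=[O:8]`, two methyl groups sit on C9 and a dioxolane ring sits on C2, bound there through its carbon between the two ring oxygens. As drawn, from left to right, this step is a loss of carbon dioxide from a beta-lactone ([2+2] cycloreversion to an alkene).

The reactant is a four-membered ring closed by C9, C6, O8 and C2. C6 is the carbonyl carbon, doubly bonded to its exocyclic oxygen and singly bonded to the ring oxygen O8. C9 bears no hydrogen: its four bonds go to the two methyl groups, C6 and C2. C2 carries one hydrogen, is drawn as a stereocentre, and is bonded to O8, C9 and the dioxolane ring. The product side holds two separate molecules. One is the alkene `C[C:9](C)=[CH:2]C1OCCO1`, with both methyl groups on C9 and the hydrogen and the dioxolane ring on C2. The other is carbon dioxide, `O=[C:6]=[O:8]`, made up of C6, O8 and the exocyclic oxygen. C9-C6 breaks, and C2-O8 breaks. C9-C2 rises to a double bond, and O8-C6 rises to a double bond.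

Both levels are run on one set of geometries, from B3LYP-D3(BJ)/def2-SVP; a reaction energy is the difference between the separate, relaxed molecules of the two sides; all energies are electronic energies in the gas phase. This step's reaction energy reads -12.7 kcal/mol at B3LYP/def2-SVP and -6.7 kcal/mol at B3LYP-D3(BJ)/def2-SVP; the shift is +6.0 kcal/mol. Among the 172 steps counted for this class, the shift has its median at +4.2 kcal/mol; +3.4 kcal/mol to +4.8 kcal/mol holds eight of ten; this step, one of those counted, lies over that span. For a further step in this class, its reaction energy at B3LYP/def2-SVP plus 4.2 kcal/mol stands for the one at B3LYP-D3(BJ)/def2-SVP, with a margin of 0.8 kcal/mol, that span's farthest reach from its median; the margin is on the shift between the two levels alone, not on how accurate either level is. For this step the rule yields -12.7 kcal/mol plus 4.2 kcal/mol, that is -8.5 kcal/mol; at B3LYP-D3(BJ)/def2-SVP the calculation gives -6.7 kcal/mol, a gap of 1.8 kcal/mol, outside the margin.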